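What does this step do to its atoms, and how high is its barrier?

Start from the drawing: in `[CH:9]#[N+:8][S-:2].CS[CH:1]=[CH2:4]>>CS[C@H:1]1[CH:9]=[N:8][S:2][CH2:4]1`, a methylthio group sits on C1 and one hydrogen on C9, while C4 is a methylene end.

The step drawn here, read from left to right, is a 1,3-dipolar cycloaddition of a nitrile sulfide to an alkene.

The nitrile sulfide `[CH:9]#[N+:8][S-:2]` has three heavy atoms in a row: C9 carries a triple bond to N8, which bears a formal positive charge, and N8 is joined to S2, which bears a formal negative charge. The alkene `[CH2:4]=[CH:1]SC` is a vinyl sulfide with C1 and C4 joined by its double bond. Two bonds form between the two molecules: C9-C1 joins carbon to carbon, and S2-C4 joins the sulfur to the methylene end. C1-C4 drops to a single bond. C9-N8, drawn triple on the left, is drawn double on the right, where N8 and S2 carry no formal charge. The product `CS[C@H:1]1[CH:9]=[N:8][S:2][CH2:4]1` is a five-membered ring of three carbons, one nitrogen and one sulfur, with a defined configuration drawn at C1.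

Barriers are told in electronic energy, at B3LYP-D3(BJ)/def2-SVP; every barrier is taken from the separated molecules; no structure was relaxed in a solvent model: each such model acts on the gas-phase geometries as they are. For this step the calculation gives a barrier of 5.9 kcal/mol in the gas phase and of 9.1 kcal/mol in a conductor-like polarizable continuum model of acetonitrile; the shift with the change of medium is +3.2 kcal/mol. Taking the 570 counted steps of the class together, this change of medium moves the barrier by +2.6 kcal/mol in the median; +1.7 kcal/mol to +4.4 kcal/mol covers eight of ten steps; this step is one of the counted; it lies within that span. If a further step of this class is in question, to get the barrier in the conductor-like model of acetonitrile, add 2.6 kcal/mol to the one in the gas phase, plus or minus 1.8 kcal/mol, the span's greatest distance from the median; such a margin leaves the continuum model's own error aside; with 1.8 kcal/mol of margin on 2.6 kcal/mol, eight cases of ten share the sign of the shift, while its size runs from +1.7 kcal/mol to +4.4 kcal/mol. Worked through for this step, 5.9 kcal/mol plus 2.6 kcal/mol equals 8.5 kcal/mol, beside 9.1 kcal/mol computed in the conductor-like model of acetonitrile; the gap, 0.6 kcal/mol, lies inside the margin; the barrier in the gas phase, left as it is, lies 3.2 kcal/mol from the value computed in the conductor-like model of acetonitrile.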